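B: Change one group on a conjugated triene, and what becomes of its barrier and its transition state?

A: Take the cyclobutyl member, `C=C/[CH:1]=[CH:8]\[CH:6]=[CH:9]/[CH2:5]C1CCC1>>C=C[CH2:1]/[CH:8]=[CH:6]\[CH:9]=[CH:5]\C1CCC1`. H5 starts on C5 and ends on C1, at the other end of the chain C5, C9, C6, C8, C1. H5-C5 breaks and H5-C1 forms. In the drawing, C5-C9 and C6-C8 rise to double bonds, while C9-C6 and C8-C1 drop to single bonds.

B: And the partner?

A: The carbamoyl member, `C=C/[CH:1]=[CH:8]\[CH:6]=[CH:9]/[CH2:5]C(N)=O>>C=C[CH2:1]/[CH:8]=[CH:6]\[CH:9]=[CH:5]\C(N)=O`. The chain and its labels stay, and the four-membered ring on C5 gives way to the carbamoyl group. That group sits directly on a reacting atom, one that loses a bond, H5-C5. In the product it stands on the new double bond C5-C9.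

B: Then the questions are plain. Does a change on C5 reach the barrier at all? What does H5-C5 look like at the transition state, with the group on its own carbon? And does anything reach H5-C1, at the other end of the chain?

A: The barrier comes in first. Here the level is ωB97M-V/def2-TZVP//B3LYP-D3(BJ)/def2-SVP in the gas phase, energies are told in electronic energy and a barrier is measured from the reactant at its lowest located minimum, save where something else is named. In the calculation, from the cyclobutyl member to the carbamoyl member the barrier in electronic energy above the reactant at its lowest located minimum at ωB97M-V/def2-TZVP//B3LYP-D3(BJ)/def2-SVP in the gas phase goes down by 1.6 kcal/mol, from 41.9 kcal/mol to 40.3 kcal/mol.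

B: Now the saddle points. Take the bond on the substituted carbon, H5-C5, and set H5-C1 beside it. What are the lengths?

A: H5-C1 at the transition state of the cyclobutyl member, 1.49 Å, is longer than H5-C5, 1.43 Å. For the partner, H5-C1 at the transition state of the carbamoyl member, 1.48 Å, is longer than H5-C5, 1.43 Å.

B: And across the two members, how far have these bonds come, and how evenly?

A: Bond orders are Wiberg bond orders in the IAO basis, at B3LYP-D3(BJ)/def2-SVP. The two members are about the same in the H5-C1 distance, the H5-C5 distance, the mean share of their change in bond order that the two forming and breaking bonds have made and the synchronicity, all at the transition state.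

B: Where does the saddle point stand on the path?

A: The transition state is central in both members. The carbamoyl transition state is s-cis: the non-reacting carbonyl group on C5 has its oxygen on the same side of its bond to C5 as the forming double bond C5-C9.

B: Where does each step end?

A: The reaction energy in electronic energy between the reactant and the product, each at its lowest located minimum at ωB97M-V/def2-TZVP//B3LYP-D3(BJ)/def2-SVP in the gas phase for the cyclobutyl member, 2.6 kcal/mol, and that for the carbamoyl member, 2.0 kcal/mol, are about the same.

B: Is there a second pair of barriers to set beside the first?

A: Yes, and the barrier in electronic energy above the reactant at its lowest located minimum at B3LYP-D3(BJ)/def2-SVP in the gas phase for the cyclobutyl member, 39.7 kcal/mol, is higher than that for the carbamoyl member, 37.6 kcal/mol.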